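`CCC(=O)[C:1](/[CH:3]=[N:9]/C)=[C:7](\C)[CH3:5]`

On C1 of the reactant sits an ethyl ketone group. C1 is double-bonded to C7 and single-bonded to C3, C3 is double-bonded to N9, and N9 carries a methyl group. C7 carries two methyl groups, and one of them is C5, which bears H5. The reaction as drawn is `CCC(=O)[C:1](/[CH:3]=[N:9]/C)=[C:7](\C)[CH3:5]>>CCC(=O)/[C:1](=[CH:3]/[NH:9]C)[C:7](C)=[CH2:5]`.

What kind of step joins these two structures? As drawn, from left to right, this step is a [1,5] sigmatropic shift of hydrogen from a methyl group, cis to the imine carbon and facing the lone pair of nitrogen, to the nitrogen of a 1-azadiene, giving a dienamine. The H5-C5 bond breaks and the H5-N9 bond forms. C5-C7 rises to a double bond, C1-C3 rises to a double bond, C7-C1 drops to a single bond and C3-N9 drops to a single bond.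

What would one expect from the structures alone? The forecaster reasoned that a carbon-hydrogen bond would have to be largely broken with little charge stabilization to help. It reasoned that nitrogen would form a stronger and more polar new bond and that its lone pair could assist the approach. The forecaster thought the ketone would polarize the chain. It expected a barrier somewhat below that of an all-carbon shift.

The forecaster argued that turning an imine into an enamine would normally be uphill and that the new terminal methylene would be less stabilized. It also argued that the product nitrogen would gain push-pull stabilization through its conjugation to the ketone. The forecaster concluded that these effects would roughly cancel and that the step would be close to thermoneutral and slightly downhill.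

How high is the climb to the saddle point? Unless the sentence names something else, read every energy as electronic energy at ωB97M-V/def2-TZVP on geometries from B3LYP-D3(BJ)/def2-SVP in the gas phase and every barrier as measured from the reactant at its lowest located minimum. The climb comes out as a barrier of 26.2 kcal/mol at ωB97M-V/def2-TZVP//B3LYP-D3(BJ)/def2-SVP in the gas phase, in electronic energy, above the reactant at its lowest located minimum. Concerning its height, the blind forecast of 33.0 kcal/mol for the barrier in electronic energy above the reactant at its lowest located minimum at ωB97M-V/def2-TZVP//B3LYP-D3(BJ)/def2-SVP in the gas phase came out 6.8 kcal/mol too high.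

Which kind of energy is being quoted? Zero-point energy is the vibrational energy that a molecule keeps even in its lowest vibrational state. Counting that energy, the step shows a barrier of 23.8 kcal/mol at ωB97M-V/def2-TZVP//B3LYP-D3(BJ)/def2-SVP in the gas phase, in electronic energy with zero-point energy, above the reactant at its lowest located minimum. Enthalpy brings a barrier of 23.0 kcal/mol at ωB97M-V/def2-TZVP//B3LYP-D3(BJ)/def2-SVP in the gas phase, in enthalpy, above the reactant at its lowest located minimum. Free energy brings a barrier of 25.1 kcal/mol at ωB97M-V/def2-TZVP//B3LYP-D3(BJ)/def2-SVP in the gas phase, in free energy (harmonic, 1 atm), above the reactant at its lowest located minimum. A separate treatment of the low modes gives a barrier of 24.7 kcal/mol at ωB97M-V/def2-TZVP//B3LYP-D3(BJ)/def2-SVP in the gas phase, in free energy (low modes after Grimme, 1 atm), above the reactant at its lowest located minimum.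

How far does the method move the climb? Level after level on the same structures (the saddle point and the minima on both sides, from B3LYP-D3(BJ)/def2-SVP), the barrier in electronic energy above the reactant at its lowest located minimum in the gas phase reads 20.4 kcal/mol at B3LYP-D3(BJ)/def2-SVP, 23.6 kcal/mol at B3LYP-D3(BJ)/def2-TZVP, 26.2 kcal/mol at M06-2X/6-31G(d) and 26.2 kcal/mol at ωB97M-V/def2-TZVP.

What does a surrounding continuum do? The barrier, counted from the reactant at its lowest located minimum, moves by 0.7 kcal/mol on the way from the gas phase into a conductor-like polarizable continuum model of acetonitrile, at B3LYP-D3(BJ)/def2-SVP, in electronic energy: the two values count as about the same.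

Where does the step lead? The path ends with a -5.1 kcal/mol reaction energy at ωB97M-V/def2-TZVP//B3LYP-D3(BJ)/def2-SVP in the gas phase, in electronic energy, between the minima at the two ends of the path. The blind forecast of -1.0 kcal/mol for the reaction energy in electronic energy between the reactant and the product, each at its lowest located minimum at ωB97M-V/def2-TZVP//B3LYP-D3(BJ)/def2-SVP in the gas phase came out 1.5 kcal/mol too high, which counts as a hit.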